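`CC(C)/[CH:6]=[S+:4]/[O-:8].CC(C)(C)[C:2]#[CH:3]>>CC(C)[C@H:6]1[S:4][O:8][C:2](C(C)(C)C)=[CH:3]1`

`CC(C)/[CH:6]=[S+:4]/[O-:8].Fc1ccc([C:2]#[CH:3])cc1>>CC(C)[C@H:6]1[S:4][O:8][C:2](c2ccc(F)cc2)=[CH:3]1`

The two reactions drawn here belong to one class: read from left to right, each is a 1,3-dipolar cycloaddition of a sulfine (a thiocarbonyl oxide) to an alkyne.

Same in the tert-butyl member and the 4-fluorophenyl member: the sulfine. It is one molecule in both, with an isopropyl group and a hydrogen on C6, C6 double-bonded to S4, and O8 on S4. S4 carries the formal positive charge, O8 the formal negative one. The other partner in each is a terminal alkyne: C2 triple-bonded to C3, with a hydrogen on C3.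

Two bonds form, the same two in both reactions: C6-C3 and O8-C2. No bond is drawn as breaking. C6-S4 drops to a single bond, and C3-C2 is drawn as a double bond in the product. S4 and O8 stay joined, and the product carries no formal charges.

The one changed group is the substituent on C2. In the tert-butyl member, C2 carries a tert-butyl group. In the 4-fluorophenyl member, C2 carries a benzene ring with fluorine on the ring position opposite the point of attachment. Either way the group sits directly on a reacting atom, the one that gains the new bond to O8.

Each product is a five-membered ring of C6, S4, O8, C2 and C3, with the double bond between C2 and C3. C2 holds the changed group and O8, C3 keeps its hydrogen, and C6 keeps the isopropyl group and its hydrogen.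

Two barriers that lie 1.0 kcal/mol or less apart count as too close to call; the numbers compared are electronic energies in the gas phase; a barrier means, for both members, the height above the separated molecules; one set of geometries, from B3LYP-D3(BJ)/def2-SVP, serves both levels.

At B3LYP-D3(BJ)/def2-SVP the calculation gives 8.5 kcal/mol for the tert-butyl member and 9.3 kcal/mol for the 4-fluorophenyl member: 0.8 kcal/mol apart, and so too close to call.

The barriers at ωB97M-V/def2-TZVP are 19.9 kcal/mol for the tert-butyl member and 21.2 kcal/mol for the 4-fluorophenyl member; the gap is 1.3 kcal/mol, and the lower barrier is the tert-butyl member's.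

Going from B3LYP-D3(BJ)/def2-SVP to ωB97M-V/def2-TZVP, the barrier of the tert-butyl member moves by +11.4 kcal/mol, that of the 4-fluorophenyl member by +11.9 kcal/mol; the gap, the 4-fluorophenyl member's barrier less the tert-butyl member's, goes from +0.8 kcal/mol to +1.3 kcal/mol: a move of 0.5 kcal/mol.

With 562 pairs of 457 reactions of this class counted, a single barrier moves by a median of 10.3 kcal/mol, the gap of a pair by a median of 0.5 kcal/mol, signs left aside; eight of ten gaps keep within 1.1 kcal/mol; 276 of the pairs have a gap that is called at B3LYP-D3(BJ)/def2-SVP: at ωB97M-V/def2-TZVP the order is kept in 214 of these, turned round in none and too close to call in 62; this pair is among those counted.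

Should a further pair of this class come up, what the gap is at B3LYP-D3(BJ)/def2-SVP serves as the estimate at ωB97M-V/def2-TZVP, and 1.1 kcal/mol is what eight of ten keep within; against a gap's 0.5 kcal/mol, a barrier's own median move is 10.3 kcal/mol: twice as much or more; the 1.1 kcal/mol comes from the spread of the gaps' moves and holds nothing of the error of either level.

Here the gap moves by 0.5 kcal/mol and so lies within the 1.1 kcal/mol that eight of ten keep; at B3LYP-D3(BJ)/def2-SVP the two are too close to call; at ωB97M-V/def2-TZVP the tert-butyl member has the lower barrier.

How often such an estimate holds was counted on some computed cases of the class; for further cases it may hold less often.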